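The ring of five atoms in which the bonds change at the saddle point belongs to this reaction: `C=CC[N+:2](=[CH2:1])[O-:9].CC[C:8]#[CH:4]>>C=CC[N:2]1[CH2:1][C:8](CC)=[CH:4][O:9]1`. Three of its atoms come from the nitrone: the methylene carbon C1, the nitrogen N2 and the oxygen O9, linked in the chain C1, N2, O9 with a double bond between C1 and N2 and a single bond between N2 and O9. N2 carries a formal positive charge and O9 a formal negative charge, and N2 also bears the allyl group. The other two atoms are the alkyne carbons of the second reactant: C8 bears the ethyl group, C4 bears the hydrogen, and a triple bond joins them. The two ends of the nitrone chain, C1 and O9, are the atoms that meet the alkyne. As drawn, C1 joins C8 and O9 joins C4, so the ring closes with the ethyl-bearing carbon next to the methylene carbon and the hydrogen-bearing carbon next to oxygen. Two bonds form, C1-C8 and O9-C4. C1-N2 drops to a single bond, and C8-C4 drops to a double bond. The formal charges on N2 and O9 are gone in the product `C=CC[N:2]1[CH2:1][C:8](CC)=[CH:4][O:9]1`, a neutral five-membered ring of one nitrogen, one oxygen and three carbons in which N2 and O9 remain bonded to each other. The allyl group on N2 is drawn unchanged on both sides, its terminal double bond included. The ethyl group is unchanged too and stands on C8, a ring carbon doubly bonded to C4. C1 begins as a doubly bonded methylene carbon and ends as a ring methylene between N2 and C8. O9 begins with one single bond, to N2, and ends with two, to N2 and C4. Four bonds change as drawn, and the one between N2 and O9 is drawn single on both sides. How high is the barrier to this ring closure?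

No structure was relaxed in a solvent: each number there rests on single points at the gas-phase geometries and is set against the gas phase; energies are electronic, at B3LYP-D3(BJ)/def2-SVP, the barrier counted from the complex of the two partners; 0.5 kcal/mol or less counts as about the same. In the calculation, the ring closure has a barrier of 15.6 kcal/mol in the gas phase. In the conductor-like model acetonitrile raises the barrier by 1.7 kcal/mol and toluene raises it by 1.0 kcal/mol. In SMD acetonitrile raises the barrier by 1.4 kcal/mol and toluene raises it by 0.8 kcal/mol. Which of the two continuum models is used, the conductor-like one or SMD, moves the barrier by no more than 0.5 kcal/mol for either solvent. Charges are IAO charges. The labelled atoms are C1 and O9 at the ends of the nitrone chain, N2 between them, and C4 and C8 of the alkyne, and at them C1-C8 and O9-C4 form, C1-N2 drops to a single bond and C8-C4 drops to a double bond. The labelled atoms bear 0.27 e less charge, whatever its sign, at the transition state than at the reactant end of the path. In every 100 steps computed alike whose labelled atoms bear over 0.10 e less charge, signs aside, at the transition state, acetonitrile in the conductor-like model lowers the barrier in 31, raises it in 33 and leaves it about the same in 36: this step belongs to the 33 with the higher barrier; in SMD acetonitrile raises this step's barrier.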